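Look first at the groups on the reacting atoms of this step: `O/[CH:2]=[C:9](\[NH2:4])[CH:8](O)O>>O[CH:2]([C-:9]=[NH2+:4])[CH:8](O)O`. What sits on the carbon-carbon double bond? C2 bears a hydroxyl group and one hydrogen, while C9 bears the amino group of N4 and is joined to C8. Next door, C8 bears two hydroxyl groups and one hydrogen. The steps classed with this one are steps that start from one molecule, taken from a public data set and computed anew; they share one pattern of bonds with it: a carbon-carbon bond forms, a carbon-carbon bond breaks, a carbon-nitrogen single bond becomes a double bond and a carbon-carbon double bond becomes a single bond. Of a structure only the changing bonds, and which of them have an atom in common, decide on membership; 10 non-hydrogen atoms is the largest member's size.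

Now take the reactant as a whole. It is a neutral chain of three carbons, C2, C9 and C8, with C9 in the middle, and it carries no formal charge. Which bonds change around that middle carbon? C8-C2 forms and C8-C9 breaks, so C8 changes its carbon partner from C9 to C2. What happens to the other two bonds? C9-C2 drops to a single bond, and C9-N4 rises to a double bond. At the saddle point, C2, C8 and C9 form a ring of three, and N4 lies outside it. What is new in the product? C2 is now a saturated carbon bonded to both C8 and C9. C9 has just two bonding partners, C2 and N4, and bears a formal negative charge, while N4 bears a formal positive charge.

The two barriers told here count from the minimum at the reactant end of the path; in this class one molecule passes through the saddle point; all at B3LYP-D3(BJ)/def2-SVP, geometries and harmonic frequencies too, as an ideal gas at 298.15 K and 1 atm. Zero-point energy, thermal enthalpy and entropy all change on the way up; the first two changes, and minus the temperature times the third, make the electronic barrier a free energy of activation. This step's barrier goes from 69.7 kcal/mol in electronic energy to 67.9 kcal/mol in free energy: by -1.8 kcal/mol. The class is counted over 110 steps: their median correction is -1.6 kcal/mol, and four in five of them fall between -2.5 kcal/mol and -0.8 kcal/mol; the step told here lies inside that range. A margin of 0.9 kcal/mol around the electronic barrier less 1.6 kcal/mol took in at least four in five of these steps: keep it for a further step. Tried on this step: 69.7 kcal/mol with 1.6 kcal/mol taken off comes to 68.1 kcal/mol; the calculation gives 67.9 kcal/mol: 0.2 kcal/mol off, inside the margin.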